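The acetyl member: `CC(=O)/[C:6](=[CH:5]/[CH:3]=[CH2:7])[CH:8]=[CH2:9]>>CC(=O)[C:6]1=[CH:8][CH2:9][CH2:7][CH:3]=[CH:5]1`. The 4-acetylphenyl member: `CC(=O)c1ccc(/[C:6](=[CH:5]/[CH:3]=[CH2:7])[CH:8]=[CH2:9])cc1>>CC(=O)c1ccc([C:6]2=[CH:8][CH2:9][CH2:7][CH:3]=[CH:5]2)cc1`.

Each of the two reactions drawn here, read from left to right, is a 6 pi electrocyclic ring closure.

Same in both the acetyl member and the 4-acetylphenyl member: an open chain of six carbons, running C7, C3, C5, C6, C8, C9, with double bonds at C7-C3, C5-C6 and C8-C9. C7 and C9 are the two terminal methylene ends. The closure joins them: C7-C9 forms, and that is the one new bond. No bond breaks as drawn. Along the chain, C7-C3 drops to a single bond, C5-C6 drops to a single bond and C8-C9 drops to a single bond. C3-C5 rises to a double bond, and C6-C8 rises to a double bond.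

The one change between the two sits on C6. In the acetyl member, the carbonyl carbon of an acetyl group is bonded straight to C6, making the molecule a ketone with the chain on one side. In the 4-acetylphenyl member, C6 carries a benzene ring, and the same acetyl group stands on the ring carbon opposite the point of attachment. C6 is an inner atom of the chain, not an end of the new bond: it lies two bonds from C9 and three bonds from C7.

Each product is a cyclohexadiene. Its ring runs C6, C8, C9, C7, C3, C5 and back to C6, and the group on C6 comes through unchanged.

Both media use one set of geometries, optimised in the gas phase; for either member a barrier is the height above the reactant at its lowest located minimum; gaps of 1.0 kcal/mol or less are left uncalled; all barriers here are electronic energies from one level, B3LYP-D3(BJ)/def2-SVP.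

In the gas phase the calculation gives 23.7 kcal/mol for the acetyl member and 26.6 kcal/mol for the 4-acetylphenyl member: the two lie 2.9 kcal/mol apart, and the acetyl member has the lower barrier.

In a conductor-like polarizable continuum model of toluene one finds a barrier of 23.6 kcal/mol for the acetyl member and of 26.6 kcal/mol for the 4-acetylphenyl member: the two lie 3.0 kcal/mol apart, and the acetyl member has the lower barrier.

Between the gas phase and the conductor-like model of toluene the two barriers move by -0.1 kcal/mol (the acetyl member) and 0.0 kcal/mol (the 4-acetylphenyl member): the gap (the 4-acetylphenyl member's barrier less the acetyl member's) goes from +2.9 kcal/mol to +3.0 kcal/mol and so moves by 0.1 kcal/mol.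

For the 146 pairs counted in this class, which 97 reactions make up, barriers move by 0.1 kcal/mol in the median, gaps by 0.1 kcal/mol, each taken without its sign; in eight of ten pairs the gap moves by 0.2 kcal/mol at most; the order that is called in the gas phase, in 92 pairs, stands in the conductor-like model of toluene in 87, is turned round in none and is too close to call in 5; this pair is one of those counted.

When a further pair of the class is taken up, the gap in the conductor-like model of toluene is usually found within 0.2 kcal/mol of the gap in the gas phase; the barriers themselves move no further in this class: 0.1 kcal/mol in the median against 0.1 kcal/mol; these numbers leave aside how near the continuum model comes to the truth.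

With 0.1 kcal/mol, the move of this pair's gap lies within the allowance of 0.2 kcal/mol; the pair's order holds: the acetyl member has the lower barrier in the gas phase and in the conductor-like model of toluene.

How often such an estimate holds was counted on some computed cases of the class; for further cases it may hold less often.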